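Start with what sits on the reacting atoms. In `O=[C:2]=[C:6](Cl)Cl`, C2 carries the oxygen and is double-bonded to C6, and C6 carries two chlorines. In `[CH:1]#[C:7]CC(F)F`, the triple bond runs from C1, which carries a hydrogen, to C7, which carries a methylene group leading on to a carbon with two fluorines. The whole change is drawn as `O=[C:2]=[C:6](Cl)Cl.FC(F)C[C:7]#[CH:1]>>O=[C:2]1[C:6](Cl)(Cl)[C:7](CC(F)F)=[CH:1]1`. As drawn, from left to right, this step is a [2+2] cycloaddition of a ketene with an alkyne to a cyclobutenone. C6-C7 is a new bond and C2-C1 is a new bond. The product has a four-membered ring, with the carbonyl carbon C2 beside the dichlorinated carbon C6 and the difluoroethyl chain on the ring alkene at C7.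

Anyone planning this reaction will ask for the barrier. But which barrier? How high is it in bare electronic energy, and where does it stand once zero-point energy, enthalpy, free energy, the treatment of low modes and the standard state come in?

Unless something else is named, an energy here is an electronic energy at ωB97M-V/def2-TZVP on geometries from B3LYP-D3(BJ)/def2-SVP in the gas phase and a barrier is counted from the separated molecules. For this pair of molecules the calculation finds a 16.4 kcal/mol barrier in electronic energy above the separated molecules at ωB97M-V/def2-TZVP//B3LYP-D3(BJ)/def2-SVP in the gas phase.

Zero-point energy is the first term to bring in, and with it the step has a 16.5 kcal/mol barrier in electronic energy with zero-point energy above the separated molecules at ωB97M-V/def2-TZVP//B3LYP-D3(BJ)/def2-SVP in the gas phase. Enthalpy comes next: the barrier, counted from the separated molecules, moves by 0.2 kcal/mol when enthalpy takes the place of electronic energy at B3LYP-D3(BJ)/def2-SVP in the gas phase: the two values count as about the same.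

The quantity that goes into a rate constant is the gap between the transition state and the starting molecules at a given temperature and standard state, and that gap comes next. As a free energy of activation, the first value is a 28.0 kcal/mol barrier in free energy (harmonic, 1 atm) above the separated molecules at ωB97M-V/def2-TZVP//B3LYP-D3(BJ)/def2-SVP in the gas phase. Changing the standard state gives a 26.1 kcal/mol barrier in free energy (harmonic, 1 M) above the separated molecules at ωB97M-V/def2-TZVP//B3LYP-D3(BJ)/def2-SVP in the gas phase. A different treatment of the low modes brings a 29.5 kcal/mol barrier in free energy (low modes after Grimme, 1 atm) above the separated molecules at ωB97M-V/def2-TZVP//B3LYP-D3(BJ)/def2-SVP in the gas phase. The same low-mode treatment on the other standard state gives a 27.6 kcal/mol barrier in free energy (low modes after Grimme, 1 M) above the separated molecules at ωB97M-V/def2-TZVP//B3LYP-D3(BJ)/def2-SVP in the gas phase.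

Where does the step lead? The path shows a -52.4 kcal/mol reaction energy in electronic energy between the minima at the two ends of the path at B3LYP-D3(BJ)/def2-SVP in the gas phase. The step ends with a -51.7 kcal/mol reaction energy in electronic energy between the minima at the two ends of the path at ωB97M-V/def2-TZVP//B3LYP-D3(BJ)/def2-SVP in the gas phase.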